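Note to self, the reaction as drawn: `c1ccc(c2nnc(C(=O)[NH:4][CH2:7]CC)c(N)c12)CC(C)C.c1c2C(=O)[N:2]([O:6])C(c2ccc1)=O>>CC(C)Cc1cccc2c(c(C([NH:4][CH:7]CC)=O)nnc12)N.[OH:6][N:2]1C(c2c(C1=O)cccc2)=O`. Read the groups off this. C7 is the methylene carbon of the propyl chain on the amide nitrogen: it bears H7, it is bonded to N4, and its other neighbour is an ethyl group. N4 sits on the amide carbonyl, and that carbonyl carbon is attached to a fused bicyclic ring with two adjacent ring nitrogens, an amino group and an isobutyl group. On the other side, the phthalimide oxyl has a five-membered imide ring fused to a benzene ring. N2 stands between the two carbonyl carbons of that imide, and O6 sits on N2 and carries the unpaired electron. In the drawn products C7 carries the unpaired electron beside N4, and O6 bears the former H7 as a hydroxyl group on N2. So H7-O6 forms and C7-H7 breaks. As drawn, the step is a hydrogen atom transfer to the phthalimide N-oxyl radical.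

How long are those two bonds at the saddle point? And what about the bonds right beside the reacting atoms, C7-N4 in the substrate and N2-O6 in the oxyl: do their lengths differ across the three structures?

The transition state has lengths of 1.26 Å for H7-O6 and 1.30 Å for C7-H7 at the saddle. For scale, the computation finds C7-H7 measuring 1.09 Å at the path's start and H7-O6 measuring 0.98 Å at the path's product end. The substrate's neighbouring bond shows a C7-N4 length of 1.46 Å at the path's start, C7-N4 measuring 1.40 Å at the saddle and C7-N4 measuring 1.37 Å at the path's end. On the oxyl side, the optimised structures have N2-O6 of length 1.25 Å at the path's reactant end, N2-O6 measuring 1.32 Å in the transition structure and N2-O6 measuring 1.36 Å in the path's last minimum.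

That leaves the energies: how high does the barrier lie, and where does the step finish? Here, counting starts at the two partners' complex, with gas-phase electronic energy. The source of both energies and geometries is a neural network potential named OrbMol v2. The potential approximates ωB97M-V with def2-TZVPD. A small network taught on like steps at the potential's target DFT level adjusted the electronic energies and left the geometries unchanged. For this step the calculation finds a barrier that comes to 19.6 kcal/mol. Next comes a reaction energy of 8.6 kcal/mol between the path's two minima, with the products still together as one complex. A single conformer and arrangement of the partners was followed, and a lower one is not ruled out. The electronic energies contain no zero-point energy, and a hydrogen moves in this step.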